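Which bonds have to be made here, and between which atoms? You can read them off the reaction as drawn: `Cl[C:9]#[N+:1][N-:3]c1ccccc1.O=[N+]([O-])[CH:4]=[CH2:8]>>O=[N+]([O-])[C@H:4]1[C:9](Cl)=[N:1][N:3](c2ccccc2)[CH2:8]1`. As drawn, from left to right, this step is a 1,3-dipolar cycloaddition of a nitrile imine to an alkene.

Take the molecule on the left, the nitrile imine. Its chain runs C9, N1, N3. C9 carries a chlorine atom and is joined to N1 by a triple bond. N1 bears a formal plus charge, and N3 bears a formal minus charge and a phenyl group. And the partner? It is nitroethene, two carbons joined by a double bond: C4 carries the nitro group and one hydrogen, and C8 is a methylene end with two hydrogens.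

Now pair the atoms as the labels say. Two bonds form: C9-C4, between the chlorine-bearing carbon and the nitro-bearing carbon, and N3-C8, between the phenyl-bearing nitrogen and the methylene end. What about N1? It gains no new neighbour and stays between C9 and N3. Which bonds are drawn as breaking outright? None of them. C4-C8 drops to a single bond, and C9-N1, drawn triple on the left, is drawn double on the right.

What do you have on the right, then? A new ring of five atoms, closed by those two new bonds. C9 now holds its chlorine atom and a double bond to N1 inside the ring, and N3 holds its phenyl group. The formal charges on N1 and N3 are gone, and the nitro group on C4 keeps its own.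

Counted from the complex of the two partners: electronic energies, gas phase, geometries from B3LYP-D3(BJ)/def2-SVP throughout. At B3LYP-D3(BJ)/def2-SVP the saddle point lies 4.5 kcal/mol below the separated molecules and above the complex to which they first bind, 7.7 kcal/mol below them: the barriers here count from that complex. One caution: in a basis of this size each partner borrows the other's basis functions once the two are close, which lowers the complex and the transition state by a few kcal/mol against the separated molecules (basis-set superposition).

3.2 kcal/mol at B3LYP-D3(BJ)/def2-SVP, 3.9 kcal/mol at B3LYP-D3(BJ)/def2-TZVP: this step's barrier moves by +0.7 kcal/mol between the two. For that change the class's median is +0.7 kcal/mol over 285 steps computed alike; eight of ten lie between +0.1 kcal/mol and +1.5 kcal/mol; this step lies inside that span. What to allow for on a next step of this class computed alike: 0.8 kcal/mol around the barrier at B3LYP-D3(BJ)/def2-SVP with the class's median added, as in eight of ten or more of these steps. For this step too the sum came within the allowance: 3.9 kcal/mol, 0.0 kcal/mol from its barrier at B3LYP-D3(BJ)/def2-TZVP; taken as it is, the barrier at B3LYP-D3(BJ)/def2-SVP misses that at B3LYP-D3(BJ)/def2-TZVP by 0.7 kcal/mol; this step is itself among the 285 steps counted.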